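`C/[N+:9]([CH2-:4])=[CH:8]/[C:2](C)=O.N#CC[C:3]#[CH:1]>>C[N:9]1[CH2:4][C:3](CC#N)=[CH:1][C@H:8]1[C:2](C)=O`

`C/[N+:9]([CH2-:4])=[CH:8]/[C:2](C)=[O:7].c1cc([C:3]#[CH:1])ccn1>>C[N:9]1[CH2:4][C:3](c2ccncc2)=[CH:1][C@H:8]1[C:2](C)=[O:7]`

The two reactions shown share their class: either one, taken from left to right as drawn, is a 1,3-dipolar cycloaddition of an azomethine ylide to an alkyne.

The cyanomethyl member and the 4-pyridyl member differ in one group, the one on C3: a cyanomethyl group in the cyanomethyl member and a 4-pyridyl ring in the 4-pyridyl member. On the left-hand side of both stands the same ylide. Its N9 carries a methyl group, a positive formal charge and a double bond to C8, and C4 is a methylene end with a negative formal charge. C8 bears an acetyl group through C2. Beside the ylide stands a terminal alkyne, with C1 as its hydrogen-bearing end and C3 as its inner carbon.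

The right-hand side of each reaction is one molecule, a five-membered ring with one nitrogen. Its ring atoms are N9, C4, C3, C1 and C8. Two new bonds appear there in both members: C8-C1 forms and C4-C3 forms. The triple bond C1-C3 is a double bond on the right-hand side. The carbon-nitrogen double bond of the ylide is a single bond there, and both formal charges are gone.

The changed group sits directly on C3, an atom whose bonds change, on each side of the reaction. In the cyanomethyl member its methylene carbon is bonded to C3, and the cyano group stands on that methylene carbon. In the 4-pyridyl member the ring carbon opposite the ring nitrogen is bonded to C3.

The four reaction energies are electronic energies, computed for the gas phase; a reaction energy is, for both members, the difference between the separate, relaxed molecules of the two sides, left-hand side subtracted from right-hand side; the four numbers rest on the structures optimised at B3LYP-D3(BJ)/def2-SVP; a difference of 1.0 kcal/mol or less is too close to call; above that, the lower reaction energy is the more negative or less positive one.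

Taken at M06-2X/def2-TZVP, the reaction energy is -69.4 kcal/mol in the cyanomethyl member's case and -67.2 kcal/mol in the 4-pyridyl member's: a difference of 2.2 kcal/mol, and the cyanomethyl member lies lower.

The cyanomethyl member's reaction energy at ωB97M-V/def2-TZVP amounts to -74.3 kcal/mol, the 4-pyridyl member's to -72.2 kcal/mol: the cyanomethyl member is lower in reaction energy by 2.1 kcal/mol.

On paper, the 4-pyridyl member's reaction forwards and the cyanomethyl member's backwards add up to an exchange, whose energy is the 4-pyridyl member's reaction energy less the cyanomethyl member's.

The cyanomethyl member's reaction energy shifts by -4.9 kcal/mol between M06-2X/def2-TZVP and ωB97M-V/def2-TZVP; the 4-pyridyl member's shifts by -5.0 kcal/mol; with its sign, the difference is +2.2 kcal/mol before and +2.1 kcal/mol after the change, 0.1 kcal/mol apart.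

The count for this class covers 545 pairs built from 374 reactions: signs aside, the median is 5.4 kcal/mol for a reaction energy's shift and 0.3 kcal/mol for a difference's change, and 0.9 kcal/mol bounds the change in eight pairs out of ten; a lower member can be named at M06-2X/def2-TZVP in 467 pairs: at ωB97M-V/def2-TZVP the same member is lower in 461, the other in none, and the call is too close in 6; this pair was itself counted.

On a further pair from this class, the difference at M06-2X/def2-TZVP is kept as the estimate at ωB97M-V/def2-TZVP, with 0.9 kcal/mol either way covering eight cases out of ten; of the 467 ranked pairs the ranking survives in 461; the 0.3 kcal/mol of a difference compares with 5.4 kcal/mol for a reaction energy on its own: at least double; the accuracy of either level is not what these counts test.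

In this pair the difference changes by 0.1 kcal/mol, within the rule's 0.9 kcal/mol; the cyanomethyl member stays the lower member, at M06-2X/def2-TZVP and at ωB97M-V/def2-TZVP.

How often such an estimate holds was counted on some computed cases of the class; for further cases it may hold less often.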